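This case begins at the reactant end of the path, where each partner still has all its drawn bonds. One partner is `[CH:3]#[N+:5][CH2-:8]`: C3 bears one hydrogen and is triple-bonded to N5, which carries the formal positive charge, and C8 is a methylene end on N5 with the formal negative charge. The other partner is `C[C:1](C(=O)C(F)(F)F)=[CH2:4]`: C4 is a terminal methylene carbon, double-bonded to C1, and C1 also bears a methyl group and a carbonyl group whose carbon holds the trifluoromethyl group. The step as drawn reads `[CH:3]#[N+:5][CH2-:8].C[C:1](C(=O)C(F)(F)F)=[CH2:4]>>C[C@@:1]1(C(=O)C(F)(F)F)[CH2:8][N:5]=[CH:3][CH2:4]1`. As drawn, from left to right, this step is a 1,3-dipolar cycloaddition of a nitrile ylide to an alkene.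

Two bonds form, C3-C4 and C8-C1. C3 and C8 lie on the two sides of N5, and C4 and C1 are the two carbons of the double bond. C4-C1 drops to a single bond. The drawn product `C[C@:1]1(C(=O)C(F)(F)F)[CH2:4][CH:3]=[N:5][CH2:8]1` holds a ring of five atoms. In that ring N5 is double-bonded to C3, and C1 carries the methyl group and the carbonyl group.

The drawing alone leaves the course of the path open, and for that the discussion turns to the calculation. Throughout, the level is B3LYP-D3(BJ)/def2-SVP in the gas phase, the energies are given in electronic energy and a barrier is counted from the complex of the two partners, unless something else is named. In what follows, bond orders are Wiberg bond orders in the IAO basis.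

Where along the path does the transition state lie? The transition state is reached at 20% of the stretch of the path in which the bonds change. The atoms to look at there are C3 and C4, and then C8 and C1: at 20% of the stretch of the path in which the bonds change, the electronic energy at B3LYP-D3(BJ)/def2-SVP in the gas phase is 2.3 kcal/mol above the complex of the two partners, with C3-C4 at 2.30 Å (bond order 0.28), C8-C1 at 2.80 Å (0.11). The calculation gives a barrier that comes to 2.3 kcal/mol above the complex of the two partners, in electronic energy at B3LYP-D3(BJ)/def2-SVP in the gas phase. Beside it stands a barrier that comes to 4.3 kcal/mol above the complex of the two partners, in electronic energy at ωB97M-V/def2-TZVP//B3LYP-D3(BJ)/def2-SVP in the gas phase.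

How much of the change in bond order at C3-C4 and C8-C1 has taken place at the transition state? The two forming bonds have made 17% of their change in bond order at the transition state, on average: by that measure (under 40% early, over 60% late) it is early; where it lies on the way, in per cent of the stretch, is another measure. The transition state has the s-trans shape: the carbonyl group on C1, which takes no part in the reaction, has its oxygen on the side of its bond to C1 away from the double bond C4-C1.

Do C3-C4 and C8-C1 change together or one after the other? Along the path C3-C4 changes before C8-C1. In the calculation, C3-C4 is half changed at 36% of the stretch of the path in which the bonds change, and C8-C1 is half changed at 63% of that stretch. The path has a single stage.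

Toward the close of the stretch, C8 and C1 are again the atoms to look at, with C3 and C4 beside them: at 99% of the stretch of the path in which the bonds change, the electronic energy at B3LYP-D3(BJ)/def2-SVP in the gas phase is 52.4 kcal/mol below the complex of the two partners, with C3-C4 at 1.52 Å (bond order 1.00), C8-C1 at 1.76 Å (0.83). The path goes on beyond the point at 99% of that stretch: the energy there is still 7.4 kcal/mol above the minimum at the product end of the path. Overall the step has a -59.8 kcal/mol reaction energy between the minima at the two ends of the path, in electronic energy at B3LYP-D3(BJ)/def2-SVP in the gas phase. For steps of this kind the more reliable ωB97M-V/def2-TZVP puts the reaction energy about 8 kcal/mol lower than B3LYP-D3(BJ)/def2-SVP does, which would make it about -68 kcal/mol for this step.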